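`Br[C:4]#[N+:1][O-:7].C1CC[C:5](=[S:9])CC1`

Notes to self, one step. A bromine sits on C4 of `Br[C:4]#[N+:1][O-:7]`, and C5 of `C1CC[C:5](=[S:9])CC1` has two methylene groups as neighbours. The whole step as drawn: `Br[C:4]#[N+:1][O-:7].C1CC[C:5](=[S:9])CC1>>Br[C:4]1=[N:1][O:7][C:5]2(CCCCC2)[S:9]1`. As drawn, from left to right, this step is a 1,3-dipolar cycloaddition of a nitrile oxide to a thiocarbonyl group.

The first molecule is a chain of three atoms beyond the bromine: C4 is triple-bonded to N1, which bears the formal plus charge, and N1 is bonded to O7, which bears the formal minus charge. The second molecule is cyclohexanethione, a carbocycle of six atoms. Its ring carbon C5 is double-bonded to S9, the only heteroatom in that molecule. The product side is one molecule, `Br[C:4]1=[N:1][O:7][C:5]2(CCCCC2)[S:9]1`, and it is a spiro compound. Two bonds form: C4-S9 and O7-C5. Together with the existing links they close a new ring of five atoms, running C4, N1, O7, C5, S9. C4-N1 is a triple bond on the left and a double bond on the right, and S9-C5 drops to a single bond. The product carries neither formal charge. On the product side, C4 bears bromine, N1 and S9, while C5 bears O7, S9 and its two methylene neighbours.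

One set of geometries, optimised at B3LYP-D3(BJ)/def2-SVP, serves both levels; reaction energies are differences between the separate, relaxed molecules of the two sides; the energies are electronic, in the gas phase. The reaction energy of this step is -52.1 kcal/mol at M06-2X/def2-TZVP, -55.6 kcal/mol at ωB97M-V/def2-TZVP: the reaction energy shifts by -3.5 kcal/mol. For this class (71 counted steps), the median shift is -3.2 kcal/mol and eight of ten fall between -4.5 kcal/mol and -2.2 kcal/mol; among those counted, this step lies inside that span. Given a further step of the class, take 3.2 kcal/mol off the value at M06-2X/def2-TZVP, and the result estimates its reaction energy at ωB97M-V/def2-TZVP; the margin is 1.3 kcal/mol (how far the span above reaches from its median); the margin tells how well the one level can stand in for the other in this class, not how accurate either is. For this step the rule yields -52.1 kcal/mol less 3.2 kcal/mol, that is -55.3 kcal/mol, against -55.6 kcal/mol at ωB97M-V/def2-TZVP, 0.3 kcal/mol away, inside the margin.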